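`F[C:7]([CH:8]=[CH2:2])=[CH2:1].C/[CH:4]=[CH:6]/C=O`

I read the structures as drawn. The diene `F[C:7]([CH:8]=[CH2:2])=[CH2:1]` carries fluorine on C7, and C7 is joined to C1 and C8. The partner carries a methyl group on C4 and the varied group on C6. In the formyl member the partner is `C/[CH:4]=[CH:6]/C=O`. In the nitro member it is `C/[CH:4]=[CH:6]/[N+](=O)[O-]`. The one change sits directly on C6, an atom that gains a bond. Two bonds form, C2-C6 and C1-C4. C6-C4 drops to a single bond, C7-C1 drops to a single bond, C2-C8 drops to a single bond, and C8-C7 rises to a double bond. The reacting atoms form a ring of six at the transition state, exo in both members.

What should the change do? The forecaster reasoned that the formyl group would lower the empty orbital of the partner and polarise its double bond toward C4. It reasoned that the nitro group would do this more strongly. It reasoned that a formal positive charge on nitrogen would make C4 markedly more electrophilic. The forecaster argued that the barrier would depend on the pairing of the filled diene orbital with that empty orbital. The forecaster expected the nitro member to have the lower barrier and guessed the size of the gap.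

I need energies now, and energies are given in electronic energy at ωB97M-V/def2-TZVP//B3LYP-D3(BJ)/def2-SVP in the gas phase, unless something else is named, and a barrier is counted from the separated molecules. The blind forecast that the nitro member would have the lower barrier holds: the barrier in electronic energy above the separated molecules at ωB97M-V/def2-TZVP//B3LYP-D3(BJ)/def2-SVP in the gas phase for the nitro member, 17.4 kcal/mol, is lower than that for the formyl member, 19.4 kcal/mol. On the size of the gap, the blind forecast of 2.5 kcal/mol for the gap by which the nitro member would lie below the other, both barriers taken in electronic energy above the separated molecules at ωB97M-V/def2-TZVP//B3LYP-D3(BJ)/def2-SVP in the gas phase, came out 0.5 kcal/mol too large, which counts as a hit. I take the formyl member as my reference: the barrier in electronic energy above the separated molecules at ωB97M-V/def2-TZVP//B3LYP-D3(BJ)/def2-SVP in the gas phase of the formyl member lies 2.0 kcal/mol above that of the nitro member.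

Next I go to the transition states. The bond to ask about is C2-C6, which forms on C6 itself. Its companion is C1-C4, which forms on the neighbouring atom C4. A word on terms: by bond order is meant the Wiberg bond order in the IAO basis, at B3LYP-D3(BJ)/def2-SVP. Setting the two members side by side, the two members are about the same in the mean share of their change in bond order that the two forming bonds have made, the share of its change in bond order that C2-C6 has made and the share of its change in bond order that C1-C4 has made, all at the transition state. I look inside each member in turn. At the transition state of the formyl member, C2-C6 is less advanced than C1-C4. Turning to the other member, C1-C4 is further along than C2-C6 at the transition state of the nitro member.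

Where do these points stand on the path? The transition state is early in both members. How evenly do the two bonds change? The synchronicity at the transition state of the nitro member, 0.76, is larger than that at the transition state of the formyl member, 0.68.

Now the end of the step. The six-membered ring closes in `C[C@H]1CC(F)=CC[C@@H]1C=O` for the formyl member and in `C[C@@H]1CC(F)=CC[C@H]1[N+](=O)[O-]` for the nitro member. I compare the two ends: the reaction energy in electronic energy between the separate, relaxed molecules of the two sides at ωB97M-V/def2-TZVP//B3LYP-D3(BJ)/def2-SVP in the gas phase for the formyl member, -43.1 kcal/mol, is higher than that for the nitro member, -48.9 kcal/mol.

I take one more look at the barriers. The barrier in electronic energy above the separated molecules at B3LYP-D3(BJ)/def2-SVP in the gas phase for the formyl member, 12.3 kcal/mol, is higher than that for the nitro member, 10.5 kcal/mol.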